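Two bonds have to change in `C[C:10]([CH3:7])=[CH:9][C-:2](C)[N+:1]#[C:8]c1ccc(C#N)cc1>>C[C:10](=[CH2:7])/[CH:9]=[C:2](C)\[N:1]=[CH:8]\c1ccc(C#N)cc1`: H7-C8 forms and H7-C7 breaks. The hydrogen H7 sits on the methyl carbon C7, which is attached to C10, and it moves to C8, the carbon at the other end of the chain C7, C10, C9, C2, N1, C8. The reactant is drawn with a formal negative charge on C2, a formal positive charge on N1 and a triple bond between N1 and C8. The product `[CH2:7]=[C:10](C)/[CH:9]=[C:2](C)\[N:1]=[CH:8]\c1ccc(C#N)cc1` carries neither formal charge, and N1 and C8 share a double bond there. Along the carbon skeleton the double bonds shift as well: C7-C10 rises to a double bond, C9-C2 rises to a double bond, and C10-C9 drops to a single bond.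

All twelve members share these reacting atoms and this chain, and each has one further methyl group on C10 and one on C2. One thing differs from member to member, the group on C8. That group stands directly on the atom that receives H7, two bonds away from C2, and its bond to C8 is drawn in both reactant and product. Seven members put a six-membered carbon ring on C8, and these divide by the place of their substituents. The phenyl member has none. The 4-cyanophenyl, 4-bromophenyl and 4-fluorophenyl members have one substituent opposite the bond to C8. The 3-cyanophenyl and 3,5-difluorophenyl members have theirs at meta positions, and the pentafluorophenyl member has fluorine on all five remaining ring carbons. The 3-furyl member, `C[C:10]([CH3:7])=[CH:9][C-:2](C)[N+:1]#[C:8]c1ccoc1`, puts a five-membered ring with one oxygen atom on C8. Three members put a saturated carbon on C8: the ethyl member, the isopropyl member and the trifluoromethyl member, `C[C:10]([CH3:7])=[CH:9][C-:2](C)[N+:1]#[C:8]C(F)(F)F`, which has three fluorine atoms on that carbon. The cyano member, `C[C:10]([CH3:7])=[CH:9][C-:2](C)[N+:1]#[C:8]C#N`, puts a carbon with its own triple bond to nitrogen on C8. Several questions stand open. What does the saddle point look like across such different groups? How high is each barrier, and which other quantity changes along with it?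

How far have H7-C7 and H7-C8 come at the saddle point? In what comes next, charges are IAO charges and bond orders are Wiberg bond orders in the IAO basis, at B3LYP-D3(BJ)/def2-SVP. The transition state is central in all twelve members. Taking one aryl member, H7-C7 and H7-C8 are about equally far along at the transition state of the 4-cyanophenyl member, and on average the two forming and breaking bonds stand at 42% of their change in bond order at the transition state of the 4-cyanophenyl member. Turning to the cyano member, at the transition state of the cyano member, H7-C7 and H7-C8 are about equally far along, and on average the two forming and breaking bonds stand at 46% of their change in bond order at the transition state of the cyano member. How long is the forming bond in these structures? Three kinds of group on C8 can stand for the series here, and the optimised saddle points show H7-C8 measuring 1.43 Å at the transition state of the 4-cyanophenyl member, H7-C8 measuring 1.42 Å at the transition state of the isopropyl member and H7-C8 measuring 1.39 Å at the transition state of the cyano member. The atom C8 bears the varied group, and its charge is the next thing to compare, with a charge of 0.01 e on C8 at the transition state of the isopropyl member, a charge of 0.00 e on C8 at the transition state of the 4-cyanophenyl member and a charge of -0.07 e on C8 at the transition state of the trifluoromethyl member.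

The energy of the whole step, from reactant to product, is the next question. Unless something else is named, an energy here is an electronic energy at ωB97M-V/def2-TZVP on geometries from B3LYP-D3(BJ)/def2-SVP in the gas phase and a barrier is counted from the reactant at its lowest located minimum. The phenyl group on C8 is the plain ring of the aryl set, and for it the calculation has a reaction energy of -27.0 kcal/mol in electronic energy between the reactant and the product, each at its lowest located minimum at ωB97M-V/def2-TZVP//B3LYP-D3(BJ)/def2-SVP in the gas phase for the phenyl member. The 4-cyanophenyl group has its substituent opposite the bond to C8, and that member comes with a reaction energy of -28.7 kcal/mol in electronic energy between the reactant and the product, each at its lowest located minimum at ωB97M-V/def2-TZVP//B3LYP-D3(BJ)/def2-SVP in the gas phase for the 4-cyanophenyl member. With bromine in that place the step has a reaction energy of -27.0 kcal/mol in electronic energy between the reactant and the product, each at its lowest located minimum at ωB97M-V/def2-TZVP//B3LYP-D3(BJ)/def2-SVP in the gas phase for the 4-bromophenyl member. Fluorine in that place brings a reaction energy of -26.9 kcal/mol in electronic energy between the reactant and the product, each at its lowest located minimum at ωB97M-V/def2-TZVP//B3LYP-D3(BJ)/def2-SVP in the gas phase for the 4-fluorophenyl member. The 3-cyanophenyl group, with its substituent at a meta position, stands at a reaction energy of -26.6 kcal/mol in electronic energy between the reactant and the product, each at its lowest located minimum at ωB97M-V/def2-TZVP//B3LYP-D3(BJ)/def2-SVP in the gas phase for the 3-cyanophenyl member. The ring with two meta fluorine atoms stands at a reaction energy of -27.0 kcal/mol in electronic energy between the reactant and the product, each at its lowest located minimum at ωB97M-V/def2-TZVP//B3LYP-D3(BJ)/def2-SVP in the gas phase for the 3,5-difluorophenyl member. Fluorine on all five remaining ring carbons gives a reaction energy of -25.0 kcal/mol in electronic energy between the reactant and the product, each at its lowest located minimum at ωB97M-V/def2-TZVP//B3LYP-D3(BJ)/def2-SVP in the gas phase for the pentafluorophenyl member. The five-membered ring with its oxygen atom comes with a reaction energy of -25.9 kcal/mol in electronic energy between the reactant and the product, each at its lowest located minimum at ωB97M-V/def2-TZVP//B3LYP-D3(BJ)/def2-SVP in the gas phase for the 3-furyl member. Of the two alkyl groups, the ethyl group has a reaction energy of -27.2 kcal/mol in electronic energy between the reactant and the product, each at its lowest located minimum at ωB97M-V/def2-TZVP//B3LYP-D3(BJ)/def2-SVP in the gas phase for the ethyl member. The isopropyl group has a reaction energy of -26.0 kcal/mol in electronic energy between the reactant and the product, each at its lowest located minimum at ωB97M-V/def2-TZVP//B3LYP-D3(BJ)/def2-SVP in the gas phase for the isopropyl member. Three fluorine atoms on the saturated carbon give a reaction energy of -24.4 kcal/mol in electronic energy between the reactant and the product, each at its lowest located minimum at ωB97M-V/def2-TZVP//B3LYP-D3(BJ)/def2-SVP in the gas phase for the trifluoromethyl member. The carbon with its own triple bond, in turn, comes with a reaction energy of -22.4 kcal/mol in electronic energy between the reactant and the product, each at its lowest located minimum at ωB97M-V/def2-TZVP//B3LYP-D3(BJ)/def2-SVP in the gas phase for the cyano member.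

With all twelve values in view, the barrier can be set against them. Across the series the barrier in electronic energy above the reactant at its lowest located minimum at ωB97M-V/def2-TZVP//B3LYP-D3(BJ)/def2-SVP in the gas phase goes up as the reaction energy in electronic energy between the reactant and the product, each at its lowest located minimum at ωB97M-V/def2-TZVP//B3LYP-D3(BJ)/def2-SVP in the gas phase goes up. A line through the 12 members gives the barrier in electronic energy above the reactant at its lowest located minimum at ωB97M-V/def2-TZVP//B3LYP-D3(BJ)/def2-SVP in the gas phase a slope of 0.6 kcal/mol per kcal/mol against the reaction energy in electronic energy between the reactant and the product, each at its lowest located minimum at ωB97M-V/def2-TZVP//B3LYP-D3(BJ)/def2-SVP in the gas phase, with r squared 0.81 and a scatter of 0.5 kcal/mol. The cyano member serves as a test of that line. A line against the reaction energy in electronic energy between the reactant and the product, each at its lowest located minimum at ωB97M-V/def2-TZVP//B3LYP-D3(BJ)/def2-SVP in the gas phase that was fitted without the cyano member puts the barrier in electronic energy above the reactant at its lowest located minimum at ωB97M-V/def2-TZVP//B3LYP-D3(BJ)/def2-SVP in the gas phase of that member at 17.5 kcal/mol, which came out 0.8 kcal/mol too high.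

Now the barriers themselves. The lowest barrier in electronic energy above the reactant at its lowest located minimum at ωB97M-V/def2-TZVP//B3LYP-D3(BJ)/def2-SVP in the gas phase in the series is 12.6 kcal/mol, for the 4-cyanophenyl member. At the other side, the highest barriers in electronic energy above the reactant at its lowest located minimum at ωB97M-V/def2-TZVP//B3LYP-D3(BJ)/def2-SVP in the gas phase in the series are about the same: 16.7 kcal/mol for the trifluoromethyl member and 16.7 kcal/mol for the cyano member. The remaining members can be set side by side in pairs. Comparing the plain ring with the five-membered ring, the barrier in electronic energy above the reactant at its lowest located minimum at ωB97M-V/def2-TZVP//B3LYP-D3(BJ)/def2-SVP in the gas phase for the 3-furyl member, 15.3 kcal/mol, is higher than that for the phenyl member, 14.1 kcal/mol. For the two meta-substituted rings, the barrier in electronic energy above the reactant at its lowest located minimum at ωB97M-V/def2-TZVP//B3LYP-D3(BJ)/def2-SVP in the gas phase for the 3-cyanophenyl member, 14.7 kcal/mol, and that for the 3,5-difluorophenyl member, 14.4 kcal/mol, are about the same. Setting the ring with five fluorine atoms beside the ring with bromine, the barrier in electronic energy above the reactant at its lowest located minimum at ωB97M-V/def2-TZVP//B3LYP-D3(BJ)/def2-SVP in the gas phase for the pentafluorophenyl member, 14.6 kcal/mol, and that for the 4-bromophenyl member, 14.2 kcal/mol, are about the same. For the two alkyl groups, the barrier in electronic energy above the reactant at its lowest located minimum at ωB97M-V/def2-TZVP//B3LYP-D3(BJ)/def2-SVP in the gas phase for the isopropyl member, 14.0 kcal/mol, and that for the ethyl member, 14.1 kcal/mol, are about the same. The 4-fluorophenyl group is still open, and the calculation assigns it a barrier for the 4-fluorophenyl member of 14.1 kcal/mol in electronic energy above the reactant at its lowest located minimum at ωB97M-V/def2-TZVP//B3LYP-D3(BJ)/def2-SVP in the gas phase. The twelve values stretch over a range of 4.1 kcal/mol between the lowest and the highest value of the barrier in electronic energy above the reactant at its lowest located minimum at ωB97M-V/def2-TZVP//B3LYP-D3(BJ)/def2-SVP in the gas phase in the series.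

Does the reaction energy go along with the barrier here?

Among the twelve members, in every pair that differs in both, the lower barrier in electronic energy above the reactant at its lowest located minimum at ωB97M-V/def2-TZVP//B3LYP-D3(BJ)/def2-SVP in the gas phase goes with the lower reaction energy between the reactant and the product, each at its lowest located minimum; in three further pairs the barrier differs though the reaction energy does not.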